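`Cc1cc[cH:4][nH:8]1>>CC1=CC=[C-:4][NH2+:8]1` is the first reaction, and three of its atoms are given names here. C4 is a ring carbon of a pyrrole, the unsubstituted position directly beside the ring nitrogen. H4 is the hydrogen that C4 bears at the start. N8 is that ring nitrogen, which already holds one hydrogen of its own and is joined on its other side to the ring carbon carrying the methyl group. The ring has five members, four carbons and N8, and the methyl group is its single substituent.

`CCOC[CH2:11][OH:10]>>CCOC[CH:11]=[O:10].[H][H]` is the second reaction, and four of its atoms are given names here. C11 is the carbon of a primary alcohol that bears the hydroxyl group, and H11 is one of its two hydrogens. O10 is the hydroxyl oxygen and H10 the hydrogen on it. The rest of the molecule is an open chain: C11 is joined to a methylene group, this to an ether oxygen, and the ether oxygen to an ethyl group. There is no ring in this molecule.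

In the pyrrole, N8-H4 forms and C4-H4 breaks. One bond forms and one breaks, and the hydrogen travels between two atoms that are themselves bonded to each other. At the transition state the reacting atoms H4, C4 and N8 form a ring of three atoms. The product `CC1=CC=[C-:4][NH2+:8]1` keeps every atom of the reactant. N8 now holds two hydrogens and is drawn with a positive formal charge. C4 holds none and is drawn with a negative formal charge, and two double bonds are drawn between carbons, one of them ending at C4. The net charge is zero on both sides of the arrow.

In the alcohol, H11-H10 forms, C11-H11 breaks and O10-H10 breaks, while C11-O10 rises to a double bond. One bond forms and two break. The reacting atoms H11, C11, O10 and H10 form a ring of four atoms at the transition state. What stands at the end is an aldehyde, `CCOC[CH:11]=[O:10]`, in which C11 keeps one hydrogen and the ether chain is untouched, and beside it dihydrogen, `[H][H]`, made of H11 and H10.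

Read side by side, the drawings have several things in common. Each starts from a single neutral molecule, each moves hydrogen off a carbon that sits next to a heteroatom, and each passes through a ring of reacting atoms. They also part in many respects. The heteroatom is nitrogen in one and oxygen in the other. The carbon belongs to an unsaturated ring in one and to a saturated chain in the other. One hydrogen moves in the first reaction, two in the second. The first reaction ends in a species drawn with separated formal charges, the second in uncharged products. The heteroatom takes up a hydrogen in the first reaction and gives one up in the second. The ring of reacting atoms has three members in the first reaction and four in the second.

Among the features by which such pairs are sorted, the second reaction turns one molecule into two, the first reaction one into one; in both a hydrogen is among the atoms whose bonds form or break. Next come the barriers.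

The level is ωB97M-V/def2-TZVP on geometries from B3LYP-D3(BJ)/def2-SVP in the gas phase throughout; each barrier is counted from the minimum at the reactant end of the path. The frequencies at B3LYP-D3(BJ)/def2-SVP give the zero-point and thermal terms; the temperature is 298.15 K. The first reaction's barrier in kcal/mol: electronic energy 89.0; with zero-point energy 85.3; enthalpy 85.3; free energy (harmonic, 1 atm) 85.4; free energy (low modes after Grimme, 1 M) 85.3. From electronic energy to free energy, the second reaction's barrier in kcal/mol reads 91.8, 86.0 (zero-point energy added), 85.9 (enthalpy), 85.9 (free energy, harmonic, 1 atm), 86.0 (free energy, low modes after Grimme, 1 M).

What does the zero-point energy do to each? In the calculation, adding zero-point energy moves the second reaction's barrier by -5.8 kcal/mol and the first reaction's by -3.7 kcal/mol: the second reaction's step is the lower by 2.1 kcal/mol. The next step to ask about leads from enthalpy to free energy. Here going from enthalpy to free energy (harmonic, 1 atm) moves the first reaction's barrier by +0.1 kcal/mol and the second's by 0.0 kcal/mol: about the same step in both. Where does each zero-point step stand among other computed reactions of its own kind? Against that background, -3.7 kcal/mol is the first reaction's zero-point step; the 5,363 computed reactions in which one molecule stays one have a median of -2.2 kcal/mol, with the first tenth at -3.9 kcal/mol and the last at -0.9 kcal/mol: it lies between the two tenths. Likewise, the second reaction's zero-point step, -5.8 kcal/mol, lies between the first and the last tenth of the 1,588 computed reactions in which one molecule ends as more: median -4.2 kcal/mol, first and last tenth -6.1 kcal/mol and -2.3 kcal/mol.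

The last kind of energy also changes the standard state. A move of the standard state from 1 atm to 1 M changes neither free-energy barrier: one species goes in and one saddle point comes out in each reaction. Which of the two barriers stands above the other at the two ends of the sequence? The computed answer is that the second reaction's barrier is the higher in both: by 2.8 kcal/mol in electronic energy and by 0.7 kcal/mol in free energy (low modes after Grimme, 1 M), a gap narrower by 2.1 kcal/mol. Does the pair go the way of other pairs of its kind? On this point, the zero-point step is the lower for the reaction whose molecule ends as more, as in 73 of 100 pairs of this kind.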